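On seeing `NC(=O)C1C[CH2:9]1` and `[CH2:8]=[C:7]=N`, the forecaster pictured an insertion of the cumulene's carbon-carbon double bond into a ring bond between carbon and hydrogen, with all bonding changes in one compact arrangement of four centres. The drawn structures give the changes themselves. In the reactants H9 sits on the ring carbon C9, and C7 is doubly bonded both to nitrogen and to the methylene carbon C8. In the product `[H]/N=[C:7](/[CH3:8])[CH:9]1CC1C(N)=O` the C9-H9 bond is lost, C8-H9 forms, and C9-C7 forms, so that C8 is a methyl carbon and C7 an imine carbon carrying the three-membered ring. The four reacting atoms H9, C9, C7 and C8 make up a ring of four atoms at the transition state.

The forecaster reasoned that the groups around these atoms would give scant help. It thought that the ring bond to hydrogen would be strong owing to its high s character. It reasoned that the carboxamide, one carbon removed from C9, could stabilise neither negative charge nor radical character there. The forecaster judged that the bent ring bonds might donate a small amount toward C7, and that the nitrogen would take up some electron density as C7 rehybridises. From this the forecaster expected a barrier of the kind it thought usual for one-step insertions into cumulenes. The forecaster argued that an energy release would pull the transition state toward the reactant side, but it expected the need to share H9 between C9 and C8 to keep the transition state central. H9 was expected to lie about equally distant from the two carbons, a shade closer to C9.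

The geometry comes before the energies. At the saddle point the calculation gives lengths of 1.70 Å for C8-H9 and 1.78 Å for C9-C7 and 1.27 Å for C9-H9 at the transition state. For what follows, bond orders are Wiberg bond orders in the IAO basis and charges are IAO charges, at B3LYP-D3(BJ)/def2-SVP on the data set's geometries. The calculation finds C9-H9 with a bond order of 0.46 at the transition state, C8-H9 with a bond order of 0.24 and C9-C7 with a bond order of 0.61. The fourth edge of the ring is C8-C7 with a bond order of 1.38. On the two new bonds: at the transition state, C9-C7 is further along than C8-H9. As a share of the whole change, on average the three forming and breaking bonds stand at 46% of their change in bond order at the transition state. The charges found on the hydrogen and its two carbon neighbours are 0.27 e on H9, -0.25 e on C9 and -0.47 e on C8.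

The question of height needs a convention: barriers are counted from the separate reactants, each as the data set optimised it on its own; unless something else is named they are given in electronic energy, in the gas phase, at B3LYP-D3/TZVP. The saddle point and the energies, at B3LYP-D3/TZVP, come from the RGD1 data set, which assigned the saddle point to this reaction with a trained classifier and reports no path followed from it at a DFT level; ours, on the data set's geometries, are the bond orders and charges, at B3LYP-D3(BJ)/def2-SVP. For the step as written the calculation gives a 70.7 kcal/mol barrier in electronic energy at B3LYP-D3/TZVP in the gas phase (above the separate reactants, each as the data set optimised it on its own). Between the two sides it gives a reaction energy in electronic energy at B3LYP-D3/TZVP in the gas phase (between the molecules of the two sides, each as the data set optimised it on its own) that comes to -32.1 kcal/mol. For the back reaction it gives a reverse barrier in electronic energy at B3LYP-D3/TZVP in the gas phase (above the product as the data set optimised it on its own) that comes to 102.7 kcal/mol.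

The verdicts come item by item. On the barrier: the blind forecast of 55.0 kcal/mol for the barrier in electronic energy at B3LYP-D3/TZVP in the gas phase (above the separate reactants, each as the data set optimised it on its own) was 15.7 kcal/mol too low. On the position of the saddle point: the blind forecast that the transition state would be central holds: the saddle point is central. On the breaking bond to hydrogen: the blind forecast of 1.40 Å for C9-H9 at the transition state was 0.13 Å too long, which counts as a hit. On the new bond to hydrogen: the forecast of 1.45 Å for C8-H9 was 0.25 Å too short.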